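What is there to think, seeing only `C[C:1](C)=[S+:5][O-:9].C[C:6]#[C:7]c1ccc(Br)cc1>>C[C:1]1(C)[S:5][O:9][C:6](C)=[C:7]1c1ccc(Br)cc1`? The forecaster reasoned that the negatively charged oxygen O9 would be the nucleophilic end and would seek C6, the methyl-bearing alkyne carbon. It reasoned that bonding there would place developing negative or radical character on C7, where the bromophenyl ring could delocalize it.

As drawn, from left to right, this step is a 1,3-dipolar cycloaddition of a sulfine (a thiocarbonyl oxide) to an alkyne. In the drawn structures, partner A is `C[C:1](C)=[S+:5][O-:9]`, which bears C1, S5 and O9, and partner B is `C[C:6]#[C:7]c1ccc(Br)cc1`, which bears C6 and C7. C1 carries two methyl groups, C6 carries one, and C7 carries the bromophenyl ring. C1-C7 and O9-C6 are the two bonds that form, closing a ring of five atoms. C1-S5 drops to a single bond, and C7-C6 drops to a double bond.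

What could be said of the lengths from that alone? The forecaster reasoned that C1-C7 would be an intrinsically longer bond between a carbon with two methyl groups and a carbon with an aryl group, and it expected that contact to stay noticeably longer than O9-C6 at the transition state. The forecaster expected the barrier to be pushed upward by the quaternary centre forming at C1 and by the loss of the alkyne's linear conjugation with the aryl ring. It also expected a transition state midway along the path, because both bonds should still be long and the alkyne only partly bent.

A careful reader asks for the simplest thing next: is there a saddle point linking the two ends at all? The calculation locates one with a single imaginary frequency of 426i cm-1, and the path runs in one stage.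

How long is the carbon-carbon contact at that crest? The optimised structure has C1-C7 measuring 2.39 Å at the transition state. The forecast of 2.35 Å for C1-C7 is 0.04 Å shorter than the calculated value and counts as a hit.

The same question goes to the carbon-oxygen contact. Here the saddle point has O9-C6 measuring 1.98 Å. The forecast of 2.00 Å for O9-C6 is 0.02 Å longer than the calculated value and counts as a hit.

A distance means little without its end point, and the closed ring supplies that. The ring has C1-C7 measuring 1.53 Å at the product end of the path and O9-C6 measuring 1.36 Å.

Which motion carries the system over the crest? C1-C7 makes up 44% of the stretching of the two forming bonds in the imaginary mode, and O9-C6 makes up 56% of the stretching of the two forming bonds in the imaginary mode.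

Lengths alone leave open how much bonding exists at the crest, and that needs a measure of its own. For what comes now, the bond orders are of Wiberg's kind, in the IAO basis and the charges are IAO charges, at B3LYP-D3(BJ)/def2-SVP. The saddle point carries C1-C7 with a bond order of 0.27 at the transition state and O9-C6 with a bond order of 0.37. Among the bonds present from the start, the structure has C1-S5 with a bond order of 1.31, C7-C6 with a bond order of 2.33 and S5-O9 with a bond order of 1.10.

How far along the way does that put the forming bonds? C1-C7 stands at 28% of its change in bond order, and O9-C6 stands at 35% of its change in bond order. On average the two forming bonds stand at 32% of their change in bond order. The blind forecast that the transition state would be central does not hold: the transition state is early.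

Two further questions concern the electrons. Has charge passed between the partners at the crest? The calculation assigns a net charge of 0.01 e on partner A at the transition state and a net charge of -0.01 e on partner B at the transition state. Which pairing of frontier orbitals has the narrow gap? The gap from the HOMO of partner B to the LUMO of partner A at B3LYP-D3(BJ)/def2-SVP, 4.5 eV, is smaller than the gap from the HOMO of partner A to the LUMO of partner B at B3LYP-D3(BJ)/def2-SVP, 5.2 eV.

That leaves the energy, and before any figure can mean anything, its terms have to be fixed: energies are given in electronic energy at ωB97M-V/def2-TZVP//B3LYP-D3(BJ)/def2-SVP in the gas phase, unless something else is named, and a barrier is counted from the complex of the two partners. The step as a whole comes with a reaction energy in electronic energy between the minima at the two ends of the path at ωB97M-V/def2-TZVP//B3LYP-D3(BJ)/def2-SVP in the gas phase that comes to -38.6 kcal/mol.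

Does a surrounding medium matter for the climb? For the polar medium, going from the gas phase to the SMD (solvation model based on density) continuum model of acetonitrile at B3LYP-D3(BJ)/def2-SVP, in electronic energy, raises the barrier, counted from the complex of the two partners, by 1.3 kcal/mol. For the other medium, going from the gas phase to the SMD (solvation model based on density) continuum model of toluene at B3LYP-D3(BJ)/def2-SVP, in electronic energy, moves the barrier, counted from the complex of the two partners, by 0.6 kcal/mol, which counts as about the same.

The last thing to ask is how high the climb is, and how much that answer depends on the method chosen. The barrier in electronic energy above the complex of the two partners in the gas phase, always with the saddle point and the minima on both sides as optimised at B3LYP-D3(BJ)/def2-SVP, comes to 23.9 kcal/mol at B3LYP-D3(BJ)/def2-SVP, 25.0 kcal/mol at B3LYP/6-31G(d), 29.5 kcal/mol at B3LYP-D3(BJ)/def2-TZVP, 22.7 kcal/mol at PBE0-D3(BJ)/def2-SVP and 31.1 kcal/mol at ωB97M-V/def2-TZVP. The blind forecast of 22.0 kcal/mol for the barrier in electronic energy above the complex of the two partners at ωB97M-V/def2-TZVP//B3LYP-D3(BJ)/def2-SVP in the gas phase lies 9.1 kcal/mol under the calculated value.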